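The question is how high the barrier is in the step `C1CCC[NH+:6]1[C@@]([C@]1(N)CN(Cc2cc(Cl)ccc2)[C@H](C1)C(=O)O)(OCC(F)(F)F)[O-:9].c1cc[c:5](=[O:7])[nH:8]c1>>N1(Cc2cccc(Cl)c2)C[C@](C[C@@H]1C(=O)O)([C@]([OH:9])([N:6]1CCCC1)OCC(F)(F)F)N.c1ccc[c:5]([OH:7])[n:8]1`, and how long the changing bonds are at the transition state. The forecaster could see the structures, the bonds that change, the level and the medium; it could see no number of the calculation.

The drawing shows a proton relay by way of 2-pyridone that turns a zwitterionic tetrahedral adduct into the neutral one.

In the substrate, one carbon carries the negatively charged oxygen O9, the trifluoroethoxy group and the ring nitrogen N6. That nitrogen stands in a five-membered ring and bears H6 and the positive charge. In the pyridone, N8 bears H8 and C5 bears the carbonyl oxygen O7. Two bonds form, O9-H8 and H6-O7, and two break, N6-H6 and N8-H8, while O7-C5 falls to a single bond.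

The forecaster reasoned that charges held apart by only one carbon would put the adduct very high in energy in the gas phase. It expected both contacts between the partners to be short and strong in the reactants, with H8 and H6 partly drawn toward their new oxygens. The forecaster concluded that the remaining motion would need little reorganisation of the heavy atoms, and it judged the barrier from that.

The forecaster reasoned that O9 would remain the strongest base present despite the trifluoroethoxy group. It expected H8 to be largely delivered to O9 at the saddle point, so O9-H8 should be close to a normal hydroxyl bond. The forecaster reasoned that the negative charge developing on the pyridone ring would then pull H6 off N6. It expected H6 to have moved less than H8, and it pictured H6 near N6 or between N6 and O7.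

Barriers start from the reactant-side minimum, as gas-phase electronic energy; at the start of the path the molecules lie together as one complex.

Structures and energies are those of the neural network potential OrbMol v2.

This step has a 4.6 kcal/mol barrier. The blind forecast of 3.0 kcal/mol for the barrier proved 1.6 kcal/mol too low. For the step as a whole the computation gives a -1.1 kcal/mol reaction energy from start to end of the path, with the products still together as one complex. The start is one located arrangement of the partners, in one conformer, which need not be the lowest.

Now the bonds at the saddle point. GFN2-xTB gave the Wiberg bond orders.

The optimised structure shows O9-H8 measuring 1.14 Å at the saddle. The guess of 1.12 Å for O9-H8 came out 0.02 Å too short. Beside that length stands a bond order of 0.51 for O9-H8. On the product side, the computation finds O9-H8 of length 0.99 Å at the path's end.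

The pyridone nitrogen gives N8-H8 measuring 1.05 Å at the path's start and N8-H8 at 1.36 Å at the saddle point. Alongside comes a bond order of 0.35 for N8-H8. The carbonyl group of the ring shows a bond order of 1.41 for O7-C5.

The ring nitrogen of the substrate gives N6-H6 at 1.04 Å in the path's first minimum and N6-H6 at 1.09 Å in the transition structure, beside a bond order of 0.70 for N6-H6. Comparing the two nitrogens, N6-H6 at the transition state, 1.09 Å, is shorter than N8-H8, 1.36 Å.

The remaining bond goes to O7. The product side shows an H6-O7 distance of 1.00 Å in the path's last minimum. The saddle point has a bond order of 0.18 for H6-O7 at the saddle and H6-O7 at 1.52 Å at the saddle point. The guess of 1.40 Å for H6-O7 came out 0.12 Å too short. The potential approximates ωB97M-V/def2-TZVPD. A fit to DFT on like steps lowered the energy of the saddle point by three tenths of a kcal/mol. Zero-point energy is not part of the electronic energies, while a hydrogen moves in this step.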